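What could the forecaster see? It saw the structures and the bonds that change, and it saw no number of the calculation. You start from the same drawing: `COc1c(OC)cc[c:2]2[cH:9][c:6](nc(c21)C)[O:7][C:10]([CH:5]=[CH2:4])(C)C>>[C:10](C)(=[CH:5][CH2:4][C@@H:9]1[C:6](=[O:7])N=C(c2[c:2]1ccc(OC)c2OC)C)C`

The change drawn is a Claisen rearrangement of an allyl aryl ether.

Read the left side with me. O7 links ring carbon C6 to C10, and C10 bears two methyl groups and a vinyl group made of C5 and C4. C9 is the ring carbon next to C6 and carries a hydrogen, and its other ring neighbour is C2. What must change? C4-C9 forms and C10-O7 breaks. In the product, O7-C6 has risen to a double bond, C5-C10 has risen to a double bond, and C4-C5 has dropped to a single bond. C6-C9 and C9-C2 have dropped to single bonds.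

What barrier would you guess from this? The forecaster reasoned that an ordinary allyl aryl ether in the gas phase would pay for the aromatic character that the ring must give up. It expected three features to lower the barrier here. The two methyl groups on C10 should weaken the breaking bond and stabilise the positive, allyl-like character at that carbon. The forecaster judged the benzo-fused pyridine ring to be only weakly aromatic, so little stabilisation should be lost. The ring nitrogen next to C6 should help as well, with the new carbonyl at O7 in an amide-like unit, though here the forecaster was probably mistaken, since that unit is a cyclic N-acyl imine with little amide resonance.

And the lengths at the saddle point? The forecaster reasoned that the tertiary, allyl-stabilised fragment would make bond breaking outrun bond making. It expected C10-O7 to be stretched well past its normal length. It expected C4-C9 to remain long, since favourable energetics and a weak ether bond should keep the carbon-carbon bonding fairly early.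

Now for the numbers. A neural network potential named OrbMol v2 yielded coordinates and energies. Numbers mean gas-phase electronic energy, measured from the minimum at the start of the path.

How high is the step? The calculation returns a 30.5 kcal/mol barrier. The blind forecast of 26.0 kcal/mol for the barrier turned out 4.5 kcal/mol too low. The path was followed from one initial conformer.

For the step as a whole, the two sides are separated by a reaction energy of -5.6 kcal/mol from start to end of the path.

What does the saddle point look like, bond by bond? GFN2-xTB supplied the Wiberg bond orders. For the two bonds that form and break, the computed structure has C4-C9 with a bond order of 0.31 at the saddle point and C10-O7 with a bond order of 0.31. Around the ring, you find C6-C9 with a bond order of 1.25, C9-C2 with a bond order of 1.19 and O7-C6 with a bond order of 1.43. In the chain, the same structure has C5-C10 with a bond order of 1.35 and C4-C5 with a bond order of 1.54.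

Now the breaking bond in ångströms. The reactant has C10-O7 of length 1.45 Å at the path's reactant end, and the saddle point has C10-O7 measuring 2.04 Å in the transition state. The guess of 2.30 Å for C10-O7 turned out 0.26 Å too long.

And the forming bond? The product has C4-C9 of length 1.55 Å in the path's last minimum, and the saddle point has C4-C9 of length 2.22 Å in the transition state. The guess of 2.45 Å for C4-C9 ended up 0.23 Å too long. The potential stands in for ωB97M-V in def2-TZVPD. One shift fitted to DFT on steps of this kind lowered the energy of the saddle point by three tenths of a kcal/mol.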